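`C[N:5]([CH2:9][CH:7]=[CH2:1])[C:4](c1ccccn1)=[CH2:3]>>C/[N:5]=[C:4](\c1ccccn1)[CH2:3][CH2:1][CH:7]=[CH2:9]`

`C[N:5]([CH2:9][CH:7]=[CH2:1])[C:4](C1CCC1)=[CH2:3]>>C/[N:5]=[C:4](\C1CCC1)[CH2:3][CH2:1][CH:7]=[CH2:9]`

Each of the two reactions drawn here, read from left to right, is a Claisen-type [3,3]-sigmatropic rearrangement of an allyl vinyl or allyl aryl ether, sulfide or amine.

In the 2-pyridyl member and the cyclobutyl member alike, the reactant is a tertiary amine. Its nitrogen N5 carries a methyl group, an allyl chain attached through C9, with its double bond between C7 and C1, and a vinyl unit attached through C4, with its double bond between C4 and C3. The atoms C3, C4, N5, C9, C7 and C1 thus form an open chain with a double bond at each end. In each reaction C3-C1 forms and N5-C9 breaks. In the same step C4-N5 rises to a double bond, C9-C7 rises to a double bond, C3-C4 drops to a single bond and C7-C1 drops to a single bond. The one group that is changed sits on C4. In the 2-pyridyl member it is a six-membered ring with one nitrogen, joined through the carbon next to that nitrogen; in the cyclobutyl member it is a ring of four carbons, joined through one of them. C4 stands next to C3 and N5, the atoms at which a bond forms and a bond breaks. Each product is an imine with the methyl group on N5 and the changed group on C4, while C3 and C1 are two methylene units leading to a terminal double bond between C7 and C9.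

No lower barrier is named where the two lie within 1.0 kcal/mol; the barriers are told in electronic energy, in the gas phase; one set of geometries, from B3LYP-D3(BJ)/def2-SVP, serves both levels; a barrier means, for both members, the height above the reactant at its lowest located minimum. The 2-pyridyl member comes to a barrier of 37.8 kcal/mol at M06-2X/def2-TZVP, the cyclobutyl member to one of 39.7 kcal/mol: the 2-pyridyl member has the lower one, by 1.9 kcal/mol. At ωB97M-V/def2-TZVP one finds a barrier of 38.5 kcal/mol for the 2-pyridyl member and of 40.4 kcal/mol for the cyclobutyl member: the two lie 1.9 kcal/mol apart, and the 2-pyridyl member has the lower barrier. Going from M06-2X/def2-TZVP to ωB97M-V/def2-TZVP, the barrier of the 2-pyridyl member moves by +0.7 kcal/mol, that of the cyclobutyl member by +0.7 kcal/mol; the gap, the cyclobutyl member's barrier less the 2-pyridyl member's, stays at +1.9 kcal/mol: no move, to the tenth. Across 1,459 counted pairs of 1,490 reactions in this class, the same change of level moves a barrier by 1.2 kcal/mol in the median and a pair's gap by 0.2 kcal/mol, sizes without sign; eight of ten gaps move by 0.4 kcal/mol or less; of the 820 pairs whose gap is called at M06-2X/def2-TZVP, the order is kept at ωB97M-V/def2-TZVP by 753, turned round by none and too close to call for 67; this pair is among those counted. As for a further pair of this class, the gap at ωB97M-V/def2-TZVP is usually found within 0.4 kcal/mol of the gap at M06-2X/def2-TZVP; against a gap's 0.2 kcal/mol, a barrier's own median move is 1.2 kcal/mol: twice as much or more; the 0.4 kcal/mol comes from the spread of the gaps' moves and holds nothing of the error of either level. Worked on this pair: a move of 0.0 kcal/mol, within the 0.4 kcal/mol that eight of ten keep; the order of the two holds, with the 2-pyridyl member the lower at M06-2X/def2-TZVP as at ωB97M-V/def2-TZVP.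

How often such an estimate holds was counted on some computed cases of the class; for further cases it may hold less often.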